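Two hydroxyl groups sit on the carbon-carbon double bond of the reactant, and a third sits on the neighbouring carbon, which also carries a formyl group: `C/[C:1](O)=[C:9](/O)[C@H:7](O)[CH:4]=O>>C[C@@:1](O)([CH:4]=O)/[C:9](O)=[CH:7]\O`. What changes in this step is this: a carbon-carbon bond forms, a carbon-carbon bond breaks, a carbon-carbon single bond becomes a double bond and a carbon-carbon double bond becomes a single bond; the class of this step holds steps that start from one molecule, taken from two public data sets and computed anew, that share one pattern of such changes with it. In the steps of one class the same bonds change and the same ones share an atom; the members have at most 10 non-hydrogen atoms. The reactant is a neutral, acyclic enediol, an unbranched chain of five carbons that runs from the methyl carbon through C1, C9 and C7 to the formyl carbon C4. C1 carries the methyl group and a hydroxyl group and is doubly bonded to C9, which carries the second hydroxyl group. C7 is drawn as a stereocentre, bearing one hydrogen, the third hydroxyl group and C4, whose hydrogen and doubly bonded oxygen complete the formyl group. The C7-C4 bond breaks, the C1-C4 bond forms, C7-C9 rises to a double bond and C9-C1 drops to a single bond. C1, C4, C7 and C9 form a ring of four atoms at the saddle point. The product is a branched isomer: C1 is now the stereocentre, bearing the methyl group, a hydroxyl group, the formyl group and C9, and the new double bond joins C9, with its hydroxyl group, to C7, with one hydrogen and a hydroxyl group. Both barriers count from the minimum at the reactant end of the path, at B3LYP-D3(BJ)/def2-SVP in the gas phase, with geometries and harmonic frequencies of that level; in this class one molecule passes through the saddle point. Zero-point energy is what a molecule's vibrations keep at absolute zero; a barrier takes in its change from starting point to saddle point. A correction of -1.2 kcal/mol leads from this step's barrier of 49.4 kcal/mol in electronic energy to 48.2 kcal/mol with zero-point energy. Among 812 steps of this class the correction runs from -3.5 kcal/mol to -1.4 kcal/mol in four cases of five, with -2.6 kcal/mol as its median; the step told here lies over that range. On a further step of the class take 2.6 kcal/mol off the electronic barrier and keep a margin of 1.2 kcal/mol: that held in at least four of five counted steps. The rule's answer for this step is 46.8 kcal/mol, the calculated barrier 48.2 kcal/mol; they part by 1.4 kcal/mol: outside the margin.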